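In `O[CH3:5].C=[C:3](C)[NH:7]N>>C=[C:3](C)[CH2:5]O.N[NH2:7]`, C5-C3 and H5-N7 form while C5-H5 and N7-C3 break. A carbon-carbon bond forms, a hydrogen-nitrogen bond forms, a carbon-hydrogen bond breaks and a carbon-nitrogen bond breaks: this step and the other members of its class, steps that start from two molecules, taken from a public data set and computed anew, share this pattern of bonds. Of a structure only the changing bonds, and which of them have an atom in common, decide on membership; 10 non-hydrogen atoms is the largest member's size. One partner is methanol, `O[CH3:5]`. Its methyl carbon C5 carries H5, two other hydrogens and the hydroxyl oxygen. The other partner, `C=[C:3](C)[NH:7]N`, is a substituted hydrazine. Its carbon C3 belongs to a carbon-carbon double bond that ends in a methylene group, and C3 also carries a methyl group and N7. N7 carries one hydrogen and an amino group in addition to C3. Each partner brings two reacting atoms, joined to each other by one of the bonds that break: C5 and H5 in methanol, C3 and N7 in the hydrazine. At the saddle point C3, N7, H5 and C5 make up a ring of four atoms. The new bonds lie in separate products. The alcohol `C=[C:3](C)[CH2:5]O` has C5-C3 as its new bond: C3 bears C5 where it bore N7, and C5 bears two hydrogens, the hydroxyl oxygen and C3. Hydrazine, `N[NH2:7]`, has H5-N7 as its new bond, and N7 bears two hydrogens and the amino group. Gas phase, electronic energies, barriers from the separated molecules; the geometries come from B3LYP-D3(BJ)/def2-SVP. 76.3 kcal/mol at B3LYP-D3(BJ)/def2-SVP, 79.6 kcal/mol at ωB97M-V/def2-TZVP: this step's barrier moves by +3.3 kcal/mol between the two. Its class, 130 steps computed alike, has a median of +4.6 kcal/mol for that change, with eight of ten from +3.1 kcal/mol to +6.4 kcal/mol: this step lies inside that span. The barrier at B3LYP-D3(BJ)/def2-SVP with the class's median added came within 1.8 kcal/mol of the barrier at ωB97M-V/def2-TZVP in eight of ten or more of these steps: allow for as much on a next step of the class. Taken as it is, this step's barrier at B3LYP-D3(BJ)/def2-SVP misses the one at ωB97M-V/def2-TZVP by 3.3 kcal/mol; once the median is added the distance is 1.3 kcal/mol (the sum: 80.9 kcal/mol): within the allowance. This step is one of the 130 steps counted.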